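On seeing `FC(F)[C:8]#[N+:1][S-:3].C[C:5](C)=[CH:9]c1ccoc1>>C[C:5]1(C)[C:8](C(F)F)=[N:1][S:3][C@H:9]1c1ccoc1`, the forecaster reasoned that the difluoromethyl group on C8 should pull electron density out of the dipole and lower its frontier orbitals. The step drawn here, read from left to right, is a 1,3-dipolar cycloaddition of a nitrile sulfide to an alkene. Partner A is `FC(F)[C:8]#[N+:1][S-:3]`, which bears N1, S3 and C8, and partner B is `C[C:5](C)=[CH:9]c1ccoc1`, which bears C5 and C9. Two new bonds form, C8-C5 and S3-C9, while C5-C9 drops to a single bond and C8-N1 drops from a triple to a double bond. The product is a five-membered ring. C5 bears two methyl groups, and C9 bears the furan ring.

The forecaster argued that the filled pi orbital of the alkene should interact chiefly with the empty orbital of the dipole. It reasoned that the two methyl groups and the donating furan ring would make the alkene electron rich, and that this match should keep the barrier in check. The forecaster expected a cost on the other side. Bringing C8 onto the fully substituted C5 should exact a price from the two methyl groups, and the furan ring would have to twist somewhat out of conjugation as S3 approaches. The forecaster weighed these effects against each other to arrive at a figure for the barrier.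

For the geometry, the forecaster reasoned that sulfur would form long bonds, so S3-C9 should be the longer of the two forming distances. The forecaster thought that C8-C5 would be the shorter one, being a contact between two carbon atoms. Both forming distances should remain remote from their final bond lengths. The alkene pi bond should be only slightly stretched, and the dipole should only be beginning to bend. The forecaster concluded that the transition state should be early, with a geometry nearer the separated reactants than the ring.

What follows is electronic energy at PBE0-D3(BJ)/def2-TZVP on geometries from B3LYP-D3(BJ)/def2-SVP in the gas phase wherever nothing else is named, with each barrier counted from the separated molecules. For the step as a whole the calculation has a reaction energy in electronic energy between the separate, relaxed molecules of the two sides at PBE0-D3(BJ)/def2-TZVP//B3LYP-D3(BJ)/def2-SVP in the gas phase that comes to -55.6 kcal/mol. The climb comes out as a 6.2 kcal/mol barrier in electronic energy above the separated molecules at PBE0-D3(BJ)/def2-TZVP//B3LYP-D3(BJ)/def2-SVP in the gas phase. The blind forecast of 14.0 kcal/mol for the barrier in electronic energy above the separated molecules at PBE0-D3(BJ)/def2-TZVP//B3LYP-D3(BJ)/def2-SVP in the gas phase was 7.8 kcal/mol too high. The saddle point has a single imaginary frequency of 327i cm-1, and the path runs in one stage. Reaching that point deforms both molecules. The electronic distortion energy of partner A at B3LYP-D3(BJ)/def2-SVP in the gas phase, 13.3 kcal/mol, is larger than that of partner B, 8.9 kcal/mol. Against that distortion stands an electronic interaction energy of -20.8 kcal/mol between the two distorted partners at the transition state at B3LYP-D3(BJ)/def2-SVP in the gas phase. On the frontier orbitals, the gap from the HOMO of partner A to the LUMO of partner B at B3LYP-D3(BJ)/def2-SVP, 6.3 eV, is larger than the gap from the HOMO of partner B to the LUMO of partner A at B3LYP-D3(BJ)/def2-SVP, 4.3 eV.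

The optimised structure of the saddle point has C8-C5 at 2.25 Å at the transition state. The forecast of 2.30 Å for C8-C5 was 0.05 Å too long, which counts as a hit. The second forming contact stands at S3-C9 at 3.02 Å. The forecast of 2.50 Å for S3-C9 was 0.52 Å too short. These two bonds then settle at C8-C5 at 1.53 Å at the product end of the path and S3-C9 at 1.87 Å.

How far has the bonding come at the saddle point? The bond orders are of Wiberg's kind, in the IAO basis and the charges are IAO charges, at B3LYP-D3(BJ)/def2-SVP. The forming bonds show a bond order of 0.27 for C8-C5 at the transition state and a bond order of 0.18 for S3-C9. Within the partners, the old multiple bonds show a bond order of 2.12 for C8-N1 and a bond order of 1.53 for C5-C9. Between the partners, partner B has given up 0.12 e of charge at the transition state, and partner A has taken up 0.12 e of charge at the transition state. C8-C5 has made 29% of its change in bond order at the transition state, and S3-C9 has made 19% of its change in bond order. The two forming bonds have made 24% of their change in bond order on average. The blind forecast that the transition state would be early holds: this is an early transition state.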